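`[C:1]([N:2]1[CH2:3]c2c(OC[CH2:5]1)c(cc(-c1cc(Cl)c(cc1)OC)c2)OC)([NH2:7])=[O:6]`

Two benzene rings joined by a single bond form the frame, and one of them shares an edge with a seven-membered ring that holds an oxygen and the nitrogen N2. You asked what it costs to turn the group on that nitrogen, and the answer starts at the drawing. `[C:1]([N:2]1[CH2:3]c2c(OC[CH2:5]1)c(cc(-c1cc(Cl)c(cc1)OC)c2)OC)([NH2:7])=[O:6]` The carbonyl carbon C1 sits on N2 and also carries O6 and the amino nitrogen N7, and the moving part is the C1-N2 bond. No bond forms or breaks: this is a rotation around the carbon-nitrogen bond in a urea. The ring carbons C3 and C5 are the other two neighbours of N2. The source of coordinates and energies is OrbMol v2, which is a neural network potential.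

The forecaster looked at N2 giving electron density to C1 while N7 fed the same carbon, and reasoned that this competition left the bond weaker than in an amide, with a barrier well below the amide range. The alkyl groups on N2 made it a better donor than in parent urea, the forecaster thought, yet they also added crowding in the flat form, which offset part of that gain. At the saddle, the thinking ran, N2 would pyramidalise, its lone pair would leave the carbonyl, and N7 would take over the donation while the axis stretched. The end forms differed only in which ring methylene faced O6 and which faced N7. C3 was benzylic and C5 an ordinary methylene, but both were of like size and held back by the ring, which left little steric difference. The benzylic side seemed a little more encumbered near N7, though its polarised hydrogens favoured facing O6. The forecaster therefore committed to almost no difference, with the end form marginally higher.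

Now for what the calculation found, beginning with the motion. In the starting form C5 stands on the side of O6, and in the final form C3 does. At the top of the barrier the torsion angle O6-C1-N2-C5 comes to 63°; it is about 20° in the starting form and about 170° in the final form. The torsion O6-C1-N2-C3 goes from about 180° in the starting form to -62° at the top of the barrier and to about 5° in the final form. At the top of the barrier both groups on N2 lean toward O6, one on each face of the carbonyl plane. Next come the bonds around the axis. C1-N2 moves from 1.38 Å through 1.44 Å at the top of the barrier to 1.38 Å. For the axis at the transition state the guess was 1.45 Å, 0.01 Å too long. At the top of the barrier C1-O6 measures 1.21 Å; it is 1.22 Å in the starting form and 1.22 Å in the final form. The sum of the three bond angles at N2 goes from 357° in the starting form to about 335° at the top of the barrier and to 358° in the final form. Just one of the two ways over the top was followed. Now cross to the other side of the carbonyl. C1-N7 reads 1.35 Å at the top of the barrier, against 1.39 Å in the starting form and 1.38 Å in the final form. The departure from flat about C1-N7 is about 40° in the starting form, about 0° at the top of the barrier and about 25° in the final form. The group joined through C1-N7 turns as well.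

That leaves the energies, which answer your question. The scale is gas-phase electronic energy, from the first minimum, unless said otherwise. The calculation finds an 11.4 kcal/mol barrier in electronic energy. A single initial conformer stands behind the barrier. The forecast of 10.5 kcal/mol for the barrier in electronic energy was 0.9 kcal/mol too low. Adding the thermal terms gives a free energy barrier of 10.8 kcal/mol at 298 K (Grimme's treatment of low modes). The potential stands in for ωB97M-V/def2-TZVPD. The profile also contains a return barrier of 9.4 kcal/mol in electronic energy. The second minimum sits 2.0 kcal/mol above the first in electronic energy. For end minus start in electronic energy the forecast stood at 0.2 kcal/mol, 1.8 kcal/mol too low. In free energy at 298 K, the end minus the start is 1.4 kcal/mol.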